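`C[C:3](=[O:4])[C:8](N)=[C:9](C)C`

Which bonds have to be made and broken between C3, O4, C8 and C9 in `C[C:3](=[O:4])[C:8](N)=[C:9](C)C>>C[C:3]1=[C:8](N)[C:9](C)(C)[O:4]1`?

The steps classed with this one are steps that start from one molecule, taken from a public data set and computed anew; they share one pattern of bonds with it: a carbon-oxygen bond forms, a carbon-carbon single bond becomes a double bond, a carbon-carbon double bond becomes a single bond and a carbon-oxygen double bond becomes a single bond. In the steps of one class the same bonds change and the same ones share an atom; the members have at most 8 non-hydrogen atoms.

Start with the one bond that is new: C9-O4 forms, joining the carbonyl oxygen to the alkene carbon that bears two methyl groups. No bond is broken outright, and the other three change their order. C8-C9 drops to a single bond, C8-C3 rises to a double bond, and C3-O4 drops to a single bond. Now the molecule that carries these changes. The reactant is an open-chain ketone with an amino group on its alkene. O4 bears nothing beyond C3. C3 is the carbonyl carbon, and its other neighbours are a methyl group and C8. C8 bears the amino group and is double-bonded to C9. The product is a four-membered ring of one oxygen and three carbons, C3, C8, C9 and O4. In it O4 is an ether oxygen between C3 and C9, and C9 is a saturated ring carbon with its two methyl groups. C3 and C8 are the two alkene carbons of the ring, with the methyl group on C3 and the amino group on C8.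

Both barriers count from the minimum at the reactant end of the path, at B3LYP-D3(BJ)/def2-SVP in the gas phase, with geometries and harmonic frequencies of that level; in this class one molecule passes through the saddle point. A barrier with zero-point energy is the electronic barrier plus the change in the energy that vibrations retain at absolute zero. With zero-point energy the barrier of this step reads 47.8 kcal/mol, in electronic energy 49.2 kcal/mol: they differ by the correction, -1.4 kcal/mol. Over 108 counted steps of the class: a median correction of -0.9 kcal/mol, -1.6 kcal/mol to -0.3 kcal/mol for four in five; this step's correction lies inside that range. To estimate a further step of this class, take 0.9 kcal/mol off its electronic barrier and expect to be within 0.7 kcal/mol, as for at least four in five counted steps. On this step the rule predicts 48.3 kcal/mol, the calculation finds 47.8 kcal/mol, 0.5 kcal/mol away, inside the margin.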